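The forecaster began from the drawn reaction alone: `CC[N+:9](=[CH2:8])[O-:4].FC(F)(F)[CH:5]=[CH2:6]>>CC[N:9]1[CH2:8][CH2:6][C@@H:5](C(F)(F)F)[O:4]1`. As drawn, from left to right, this step is a 1,3-dipolar cycloaddition of a nitrone to an alkene. Partner A is `[CH2:8]=[N+:9]([O-:4])CC`, which bears O4, C8 and N9, and partner B is `[CH2:6]=[CH:5]C(F)(F)F`, which bears C5 and C6. In partner A, N9 carries the ethyl group and a formal positive charge, O4 carries a formal negative charge, and C8 is a methylene end joined to N9 by a double bond. In partner B, C5 carries the trifluoromethyl group and one hydrogen, and C6 is a methylene end joined to C5 by a double bond. Two bonds form, C8-C6 and O4-C5, and they close a ring of five atoms: O4, C5, C6, C8 and N9. C8-N9 drops to a single bond, and C6-C5 drops to a single bond.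

The forecaster reasoned that the unsubstituted carbon C8 would be a small, open end of the dipole, and mistook it for the nucleophilic end, which in a nitrone is the oxygen. It reasoned that the trifluoromethyl group would pull density out of the double bond and make C6 the most electrophilic site. The forecaster expected C8-C6 to be the shorter of the two forming bonds at the transition state, since the oxygen would have to reach the less electrophilic carbon C5. The forecaster thought the gap between the two lengths would be moderate, since the trifluoromethyl group should be no strong pi acceptor. It expected the pairing of this alkene with the supposedly nucleophilic carbon end to keep the barrier low. The forecaster expected both forming bonds to stay long at the transition state, so the ring should be still open and the saddle point should lie early.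

The calculation takes up these questions one at a time, beginning with the geometry. The path runs in one stage, and the saddle point on it has a single imaginary frequency of 376i cm-1. The reacting atoms form a ring of five atoms at the transition state, and its shape is exo. How long are the two forming bonds at that point? For the carbon-carbon bond, the optimised structure has C8-C6 at 2.13 Å at the transition state. The forecast of 2.17 Å for C8-C6 came out 0.04 Å too long, which counts as a hit. For the carbon-oxygen bond, the same structure has O4-C5 at 2.16 Å. The forecast of 2.33 Å for O4-C5 came out 0.17 Å too long. The closed ring at the end of the path has C8-C6 at 1.54 Å at the product end of the path and O4-C5 at 1.43 Å. The motion across the saddle point comes into view through the stretching of these bonds: C8-C6 makes up 72% of the stretching of the two forming bonds in the imaginary mode, and O4-C5 makes up 28% of the stretching of the two forming bonds in the imaginary mode.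

The bonding itself is the next thing to look at, and the bond orders are of Wiberg's kind, in the IAO basis and the charges are IAO charges, at B3LYP-D3(BJ)/def2-SVP. The saddle point carries C8-C6 with a bond order of 0.42 at the transition state and O4-C5 with a bond order of 0.32. Among the bonds of the two partners, the same structure has C8-N9 with a bond order of 1.36, C6-C5 with a bond order of 1.52 and N9-O4 with a bond order of 1.24. How far have the new bonds come? C8-C6 has made 41% of its change in bond order, and O4-C5 has made 32% of its change in bond order. On average the two forming bonds stand at 36% of their change in bond order. The blind forecast that the transition state would be early holds: the saddle point is early.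

What happens to the charge on the way there? Partner A has given up 0.06 e of charge at the transition state, and partner B has taken up 0.06 e of charge at the transition state. Within partner A, the path runs from C8 with a charge of -0.26 e at the reactant end of the path to C8 with a charge of -0.18 e at the transition state. The oxygen end of that partner runs from O4 with a charge of -0.50 e at the reactant end of the path to O4 with a charge of -0.42 e at the transition state. Within partner B, the path runs from C6 with a charge of -0.27 e at the reactant end of the path to C6 with a charge of -0.31 e at the transition state, and the neighbouring carbon runs from C5 with a charge of -0.16 e at the reactant end of the path to C5 with a charge of -0.15 e at the transition state.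

Energies enter at this stage, and what follows is electronic energy at ωB97M-V/def2-TZVP on geometries from B3LYP-D3(BJ)/def2-SVP in the gas phase, with each barrier counted from the separated molecules, wherever nothing else is named. What does it cost to bring the two molecules into the shape of the saddle point? The calculation puts the cost for the nitrone at 13.2 kcal/mol of electronic energy to distort partner A into its transition-state shape at B3LYP-D3(BJ)/def2-SVP in the gas phase. The alkene needs 8.6 kcal/mol of electronic energy to distort partner B into its transition-state shape at B3LYP-D3(BJ)/def2-SVP in the gas phase. Against these two costs stands an electronic interaction energy of -18.4 kcal/mol between the two distorted partners at the transition state at B3LYP-D3(BJ)/def2-SVP in the gas phase. The 13.2 kcal/mol of electronic energy to distort partner A, the 8.6 kcal/mol of electronic energy to distort partner B and the electronic interaction energy of -18.4 kcal/mol between them add up to the barrier of 3.4 kcal/mol in electronic energy above the separated molecules at B3LYP-D3(BJ)/def2-SVP in the gas phase. What does a continuum around the molecules do to that figure? At B3LYP-D3(BJ)/def2-SVP, in electronic energy, a conductor-like polarizable continuum model of acetonitrile in place of the gas phase raises the barrier, counted from the separated molecules, by 1.8 kcal/mol. With the other model of the same solvent, at B3LYP-D3(BJ)/def2-SVP, in electronic energy, the SMD (solvation model based on density) continuum model of acetonitrile in place of the gas phase moves the barrier, counted from the separated molecules, by 0.5 kcal/mol: the two values count as about the same. Between the two ends of the step lies a -36.3 kcal/mol reaction energy between the separate, relaxed molecules of the two sides, in electronic energy at ωB97M-V/def2-TZVP//B3LYP-D3(BJ)/def2-SVP in the gas phase. How high, then, is the pass itself?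

Level after level on the same structures (the saddle point and the minima on both sides, from B3LYP-D3(BJ)/def2-SVP), the barrier in electronic energy above the separated molecules in the gas phase reads 3.4 kcal/mol at B3LYP-D3(BJ)/def2-SVP, 7.4 kcal/mol at M06-2X/6-311+G(d,p), 6.7 kcal/mol at PBE0-D3(BJ)/def2-TZVP, 5.6 kcal/mol at ωB97X-D/def2-SVP and 9.1 kcal/mol at ωB97M-V/def2-TZVP. The blind forecast of 13.0 kcal/mol for the barrier in electronic energy above the separated molecules at ωB97M-V/def2-TZVP//B3LYP-D3(BJ)/def2-SVP in the gas phase came out 3.9 kcal/mol too high.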